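`[CH:8]#[CH:6].c1cncc([S:2][OH:4])c1>>c1cncc([S@:2]([CH:6]=[CH2:8])=[O:4])c1`

`[CH:8]#[CH:6].Fc1c(F)c(F)c([S:2][OH:4])c(F)c1F>>Fc1c(F)c(F)c([S@@:2]([CH:6]=[CH2:8])=[O:4])c(F)c1F`

The pair shown is made of two reactions of a single class: each time, from left to right as drawn, a syn addition of a sulfenic acid to an alkyne over five centres, giving the vinyl sulfoxide.

Same in both reactions: the left-hand side is ethyne, with C8 and C6 joined by a triple bond, plus a sulfenic acid in which S2 carries O4 and O4 carries H4. The right-hand side is one molecule, the vinyl sulfoxide, in which S2 is bonded to O4 and to C6, and C6 is double-bonded to the end carbon C8, which carries the former H4.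

Changes between the sides, for both members: C8-H4 is a new bond, C6-S2 is a new bond, and O4-H4 is lost. C8-C6 is triple on the left and double on the right. The sulfur-oxygen bond is drawn single on the left and double on the right.

The one group that differs is the one on S2. In the 3-pyridyl member it is a pyridine ring, bonded through a ring carbon that has one further ring carbon between it and the ring nitrogen. In the pentafluorophenyl member it is a benzene ring, bonded through one ring carbon, with a fluorine on each of the other five. On both sides of each reaction that ring carbon is bonded directly to S2, an atom whose bonds change. On the right-hand side S2 stands between the group and C6, and C8 is one atom beyond C6.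

Lower means further towards the negative; at 1.0 kcal/mol or less apart, two reaction energies are too close to call; for both members the reaction energy is taken between the separate, relaxed molecules of the two sides, right-hand side less left-hand side; what is compared throughout is the electronic reaction energy in the gas phase; the same structures, those optimised at B3LYP-D3(BJ)/def2-SVP, are used at both levels.

Taken at M06-2X/def2-TZVP, the reaction energy is -27.7 kcal/mol in the 3-pyridyl member's case and -23.8 kcal/mol in the pentafluorophenyl member's: a difference of 3.9 kcal/mol, and the 3-pyridyl member lies lower.

The 3-pyridyl member's reaction energy at ωB97M-V/def2-TZVP amounts to -30.6 kcal/mol, the pentafluorophenyl member's to -26.8 kcal/mol, so that the 3-pyridyl member lies 3.8 kcal/mol lower.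

On paper, the pentafluorophenyl member's reaction forwards and the 3-pyridyl member's backwards add up to an exchange, whose energy is the pentafluorophenyl member's reaction energy less the 3-pyridyl member's.

From M06-2X/def2-TZVP to ωB97M-V/def2-TZVP, -2.9 kcal/mol is the shift of the 3-pyridyl member's reaction energy and -3.0 kcal/mol that of the pentafluorophenyl member's; the difference reads +3.9 kcal/mol at M06-2X/def2-TZVP and +3.8 kcal/mol at ωB97M-V/def2-TZVP and so changes by 0.1 kcal/mol.

In this class, where 279 pairs of 200 reactions are counted, one reaction energy shifts by 2.9 kcal/mol and a pair's difference by 0.2 kcal/mol (median sizes); in eight pairs out of ten the difference changes by 0.7 kcal/mol at most; ranking is possible at M06-2X/def2-TZVP for 184 pairs: at ωB97M-V/def2-TZVP the ranking comes out the same in 170, opposite in none, too close to call in 14; the pairs counted for the class include this pair.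

In the case of one more pair from this class, estimate the difference at ωB97M-V/def2-TZVP by the one at M06-2X/def2-TZVP; eight times out of ten the two lie within 0.7 kcal/mol; the lower member stays the lower in 170 of 184 pairs that can be ranked; single reaction energies are shifted at least twice as much, 2.9 kcal/mol against 0.2 kcal/mol in the median; whether either level is right in itself, these counts do not say.

For this pair the rule is off by 0.1 kcal/mol, a miss within the 0.7 kcal/mol that covers eight pairs in ten; the 3-pyridyl member stays the lower member, at M06-2X/def2-TZVP and at ωB97M-V/def2-TZVP.

How often such an estimate holds was counted on some computed cases of the class; for further cases it may hold less often.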